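Start with what the drawing shows. The reactant `OC[C:2]([S:8][CH2:4][CH:7]=[CH2:3])=[CH2:1]` is an allyl vinyl sulfide. S8 sits between two carbon arms. On one side it is bonded to C2, which carries a hydroxymethyl group and a double bond to the terminal methylene C1. On the other side it is bonded to the methylene C4, which leads on to C7 and then to the terminal methylene C3. The product `OC[C:2](=[S:8])[CH2:1][CH2:3][CH:7]=[CH2:4]` is a thioketone that still carries the hydroxymethyl group on C2, now with a butenyl chain on the other side.

Comparing the two drawings gives the list of changes. C1-C3 forms, joining the two terminal methylene carbons. S8-C4 breaks. C2-S8 rises to a double bond, and C1-C2 drops to a single bond. In the allyl arm, C4-C7 rises to a double bond while C7-C3 drops to a single bond. The hydroxymethyl group is a bystander on C2 and keeps all its bonds. The six reacting atoms C1, C2, S8, C4, C7 and C3 form a ring of six atoms at the transition state, and its shape in the calculation is a chair.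

That leaves the questions a drawing does not settle. Is there any stop on the way from sulfide to thioketone? Where on the way does the transition state lie? How far have the new carbon-carbon bond and the old sulfur-carbon bond come at a given point? And how high is the climb?

Two conventions are needed for what comes next: by bond order is meant the Wiberg bond order in the IAO basis, by charge the IAO charge, and barriers are counted from the minimum at the reactant end of the path; unless something else is named they are given in electronic energy, in the gas phase, at B3LYP-D3(BJ)/def2-SVP.

On the matter of a stop, the path runs in one stage. Now walk along it, watching the gap between the two terminal carbons and the link from sulfur to its allyl carbon. On the way up, 24% into the stretch of the path in which the bonds change, the electronic energy at B3LYP-D3(BJ)/def2-SVP in the gas phase stands at 11.9 kcal/mol above the minimum at the reactant end of the path; C1-C3 is 2.45 Å long (bond order 0.15), S8-C4 is 2.14 Å long (0.72).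

Where is the top? In the computed path, the transition state lies at 45% of the stretch of the path in which the bonds change, and judged by how far the bond changes have come, the transition state is central. For the two bonds drawn as made and unmade, S8-C4 reaches half of its change at 44% of the stretch of the path in which the bonds change, while C1-C3 reaches half of its change at 52% of that stretch.

Beyond the top, the same two distances are the thing to look at again, now on the product side. There, 75% into the stretch of the path in which the bonds change, the electronic energy at B3LYP-D3(BJ)/def2-SVP in the gas phase stands at 5.5 kcal/mol above the minimum at the reactant end of the path; C1-C3 is 1.73 Å long (bond order 0.82), S8-C4 is 2.58 Å long (0.15).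

Finally, the height of the climb. The path's own geometry level gives a 16.3 kcal/mol barrier in electronic energy above the minimum at the reactant end of the path at B3LYP-D3(BJ)/def2-SVP in the gas phase. A single-point energy on the same geometries yields a 23.3 kcal/mol barrier in electronic energy above the minimum at the reactant end of the path at ωB97M-V/def2-TZVP//B3LYP-D3(BJ)/def2-SVP in the gas phase.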